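`C/[CH:6]=[CH:4]\[C@H:8](C)[CH:1]=O`

Let us start with the bonds. C1-C6 forms and C8-C1 breaks; that is the whole of the making and breaking. We draw the reactant `C/[CH:6]=[CH:4]\[C@H:8](C)[CH:1]=O` and beside it the product `C[C@H:6]([CH:1]=O)/[CH:4]=[CH:8]/C`. The aldehyde carbon C1 leaves C8 and arrives at C6, at the other end of the three-carbon chain that runs through C4. In the drawings C8-C4 rises to a double bond, while C4-C6 drops to a single bond. At the saddle point the reacting atoms C1, C6, C4 and C8 form a ring of four atoms. The saddle point and the minima on both sides of it were optimised at B3LYP-D3(BJ)/def2-SVP in the gas phase; every other level we write up here is a single point on those structures.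

What do we want to know? How high is the barrier for this shift of the formyl group? And how does the number differ from one level to the next?

A word on conventions as we pick up the pen: what follows is electronic energy at B3LYP-D3(BJ)/def2-SVP in the gas phase wherever nothing else is named, with each barrier counted from the minimum at the reactant end of the path.

For the geometry's own level we write a barrier of 59.3 kcal/mol in electronic energy above the minimum at the reactant end of the path at B3LYP-D3(BJ)/def2-SVP in the gas phase. Next on the board comes a barrier of 59.7 kcal/mol in electronic energy above the minimum at the reactant end of the path at B3LYP/def2-SVP//B3LYP-D3(BJ)/def2-SVP in the gas phase. Then we have a barrier of 60.7 kcal/mol in electronic energy above the minimum at the reactant end of the path at M06-2X/def2-TZVP//B3LYP-D3(BJ)/def2-SVP in the gas phase. The fourth entry is a barrier of 62.8 kcal/mol in electronic energy above the minimum at the reactant end of the path at ωB97M-V/def2-TZVP//B3LYP-D3(BJ)/def2-SVP in the gas phase.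

Now the two ends of the path. The optimisation level yields a -0.9 kcal/mol reaction energy in electronic energy between the minima at the two ends of the path at B3LYP-D3(BJ)/def2-SVP in the gas phase. Beside it stands a -1.3 kcal/mol reaction energy in electronic energy between the minima at the two ends of the path at B3LYP/def2-SVP//B3LYP-D3(BJ)/def2-SVP in the gas phase. We then note a -0.8 kcal/mol reaction energy in electronic energy between the minima at the two ends of the path at M06-2X/def2-TZVP//B3LYP-D3(BJ)/def2-SVP in the gas phase. The list closes with a -0.8 kcal/mol reaction energy in electronic energy between the minima at the two ends of the path at ωB97M-V/def2-TZVP//B3LYP-D3(BJ)/def2-SVP in the gas phase.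

Back to the barrier, and to the shifts, in the same order of levels. Set against B3LYP-D3(BJ)/def2-SVP, B3LYP/def2-SVP//B3LYP-D3(BJ)/def2-SVP moves the barrier, counted from the minimum at the reactant end of the path, by 0.4 kcal/mol, which counts as about the same, both in electronic energy in the gas phase. Set against B3LYP-D3(BJ)/def2-SVP, M06-2X/def2-TZVP//B3LYP-D3(BJ)/def2-SVP raises the barrier, counted from the minimum at the reactant end of the path, by 1.4 kcal/mol, both in electronic energy in the gas phase. Set against B3LYP-D3(BJ)/def2-SVP, ωB97M-V/def2-TZVP//B3LYP-D3(BJ)/def2-SVP raises the barrier, counted from the minimum at the reactant end of the path, by 3.5 kcal/mol, both in electronic energy in the gas phase.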